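`FC(F)(F)O[C@H:6]1[CH2:8][C:2](c2ccccc2)=[N:3]1`

How high is the barrier for opening this ring, and how much of it hangs on the group at C6?

The step, written out for the trifluoromethoxy member: `FC(F)(F)O[C@H:6]1[CH2:8][C:2](c2ccccc2)=[N:3]1>>FC(F)(F)O/[CH:6]=[N:3]/[C:2](c1ccccc1)=[CH2:8]`. C8-C6 breaks, C8-C2 rises to a double bond, N3-C6 rises to a double bond and C2-N3 drops to a single bond, leaving an open chain with the phenyl ring still on C2. The cyanomethyl member runs through the same four bond changes.

The two reactants are `FC(F)(F)O[C@H:6]1[CH2:8][C:2](c2ccccc2)=[N:3]1` and `N#CC[C@H:6]1[CH2:8][C:2](c2ccccc2)=[N:3]1`. They differ only at C6: trifluoromethoxy, attached through oxygen, in one, and cyanomethyl, attached through a methylene carbon, in the other. Note the position. The varied group is bonded directly to C6, an atom at one end of the breaking bond and also at one end of N3-C6, the bond that gains double-bond character.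

Open questions: how high is each barrier, what does the breaking bond look like at each transition state, and where does each step end?

For these notes, the level is ωB97M-V/def2-TZVP//B3LYP-D3(BJ)/def2-SVP in the gas phase and the energies are given in electronic energy, unless something else is named; a barrier is counted from the reactant at its lowest located minimum. Now the swap itself: from the trifluoromethoxy member to the cyanomethyl member the barrier in electronic energy above the reactant at its lowest located minimum at ωB97M-V/def2-TZVP//B3LYP-D3(BJ)/def2-SVP in the gas phase goes up by 6.6 kcal/mol, from 30.6 kcal/mol to 37.2 kcal/mol.

On to the transition states. The bond to look at is C8-C6, with the varied group on C6. How long is it there? C8-C6 at the transition state of the cyanomethyl member, 2.12 Å, is longer than that bond at the transition state of the trifluoromethoxy member, 2.08 Å. The bond orders are of Wiberg's kind, in the IAO basis, at B3LYP-D3(BJ)/def2-SVP. How far has C8-C6 come in those terms? The share of its change in bond order that C8-C6 has made at the transition state of the trifluoromethoxy member, 47%, and that at the transition state of the cyanomethyl member, 45%, are about the same. And the position of each saddle point along the path? The transition state is central in both members.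

Now the end of the step. The products are the open chains `[CH2:8]=[C:2](/[N:3]=[CH:6]/OC(F)(F)F)c1ccccc1` and `[CH2:8]=[C:2](/[N:3]=[CH:6]/CC#N)c1ccccc1`, each with C8-C2 and N3-C6 drawn as double bonds. The reaction energy in electronic energy between the separate, relaxed molecules of the two sides at ωB97M-V/def2-TZVP//B3LYP-D3(BJ)/def2-SVP in the gas phase for the trifluoromethoxy member, -1.8 kcal/mol, is lower than that for the cyanomethyl member, 2.8 kcal/mol.

Back to the barriers once again: the barrier in electronic energy above the reactant at its lowest located minimum at B3LYP-D3(BJ)/def2-SVP in the gas phase for the cyanomethyl member, 34.2 kcal/mol, is higher than that for the trifluoromethoxy member, 27.1 kcal/mol.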